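In the reaction `COc1ccccc1[C:1](=[CH2:5])[CH2:3][O:4][C:6](C)=[S:7]>>COc1ccccc1[C:1]([CH2:5][S:7][C:6](C)=[O:4])=[CH2:3]`, C1 bears a benzene ring with a methoxy group on the ring carbon next to the point of attachment, and C6 bears a methyl group. The step drawn here, read from left to right, is a concerted [3,3] rearrangement of an O-allylic thiono compound to the S-allylic thiolo compound. In the reactant the reacting atoms run as an open chain from C5 to S7: C5 is a methylene carbon double-bonded to C1, C3 is a methylene carbon single-bonded to C1, and O4 joins C3 to C6, which is double-bonded to S7. C1 and C6 carry no hydrogen, and S7 is bonded to C6 alone. The product is `[CH2:3]=[C:1]([CH2:5][S:7][C:6](C)=[O:4])c1ccccc1OC`: S7-C5 forms and O4-C3 breaks. C1-C5 drops to a single bond and C3-C1 rises to a double bond, which leaves C3 as the terminal methylene carbon. S7-C6 drops to a single bond and C6-O4 rises to a double bond, which turns the thiocarbonyl group into a carbonyl group, with S7 now linking C5 to C6. In the calculation, the saddle point holds C1, C3, O4, C6, S7 and C5 in a ring of six atoms, in the chair shape. Geometries from B3LYP-D3(BJ)/def2-SVP; on them electronic energies in the gas phase, barriers from the reactant at its lowest located minimum. Between B3LYP-D3(BJ)/def2-SVP and B3LYP-D3(BJ)/def2-TZVP this step's barrier moves by -2.0 kcal/mol: from 29.9 kcal/mol to 27.9 kcal/mol. The 201 steps of its class computed alike show -1.4 kcal/mol in the median for that change, eight of ten between -2.1 kcal/mol and -0.8 kcal/mol: this step lies inside that span. For a next step of this class computed alike, add the class's median to its barrier at B3LYP-D3(BJ)/def2-SVP and allow 0.7 kcal/mol either way for the barrier at B3LYP-D3(BJ)/def2-TZVP: the sum lay that near in eight of ten or more of the steps counted. Left as it stands, this step's 29.9 kcal/mol at B3LYP-D3(BJ)/def2-SVP lies 2.0 kcal/mol from its barrier at B3LYP-D3(BJ)/def2-TZVP; the class's median added gives a sum of 28.5 kcal/mol, 0.6 kcal/mol away: within the allowance. None of the 201 steps counted is this step.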